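A forecaster working from the structures alone could see which atoms are joined, which bonds change, the level of theory and the medium; it could see no energy, no distance and no charge from the calculation. The drawing is all that such a reader has: `COc1cccc([C:6]#[N+:7][O-:2])c1.CO[C:4]#[CH:8]>>COc1cccc(-[c:6]2[n:7][o:2][c:4](OC)[cH:8]2)c1`. The step drawn here, read from left to right, is a 1,3-dipolar cycloaddition of a nitrile oxide to an alkyne. Partner A is `COc1cccc([C:6]#[N+:7][O-:2])c1`, which bears O2, C6 and N7, and partner B is `[CH:8]#[C:4]OC`, which bears C4 and C8.

The drawing already fixes a good deal. In partner A, a methoxy-bearing benzene ring sits on C6, C6 is triply bonded to N7, and N7 bears O2. N7 carries a formal positive charge and O2 a formal negative one. In partner B, C4 bears a methoxy group and is triply bonded to C8, which carries one hydrogen. Two bonds form, C6-C8 and O2-C4. The product therefore contains a five-membered ring of C6, N7, O2, C4 and C8, and its methoxy group stands on the ring carbon bonded to O2. Nothing in the drawing gives a distance at the saddle point or the height of a barrier, so both have to be reasoned toward.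

From the structures one would expect the methoxy group on C4 to push electron density onto C8. The forecaster reasoned that C8 would then be the nucleophilic end of the alkyne. It judged that C6 would be the electrophilic end of the dipole. The strongest interaction at the start should therefore lie between C8 and C6. The forecaster expected C6-C8 to be considerably more developed at the transition state. It expected O2-C4 to stay noticeably longer and to close later, as the oxygen swung in toward C4. For the barrier, the forecaster argued that the methoxy group on the alkyne would narrow the frontier gap with the dipole and lower the climb. The methoxyphenyl group on C6 should delocalize the dipole somewhat and partly offset that gain. The forecaster reasoned that building a ring from two triple bonds would make the reaction strongly exothermic. The transition state should therefore lie early, with both forming bonds still long.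

The calculation locates a transition state with a single imaginary frequency of 408i cm-1. The path runs in one stage. The geometry of that saddle point comes before any energy. Its carbon-carbon contact shows C6-C8 measuring 2.17 Å at the transition state, and the forecast of 2.15 Å for C6-C8 was 0.02 Å too short, which counts as a hit. The carbon-oxygen contact of the same structure shows O2-C4 measuring 2.66 Å. The forecast of 2.55 Å for O2-C4 was 0.11 Å too short, which counts as a hit. The finished ring has C6-C8 measuring 1.43 Å at the product end of the path and O2-C4 measuring 1.34 Å.

Distances alone leave open how far the bonding has come, and bond orders speak to that question. Here bond orders are Wiberg bond orders in the IAO basis and charges are IAO charges, at B3LYP-D3(BJ)/def2-SVP. The new contacts carry a C6-C8 bond order of 0.28 at the transition state and an O2-C4 bond order of 0.13. The bonds already in place stand at an N7-O2 bond order of 1.39, a C6-N7 bond order of 2.08 and a C8-C4 bond order of 2.48. C6-C8 has made 22% of its change in bond order, and O2-C4 has made 11% of its change in bond order. On average the two forming bonds stand at 17% of their change in bond order. As for where the transition state lies on the path, the blind forecast that the transition state would be early holds: this is an early transition state.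

The energies remain. For these, unless something else is named, barriers are counted from the complex of the two partners and given in electronic energy, in the gas phase, at ωB97M-V/def2-TZVP//B3LYP-D3(BJ)/def2-SVP. The step as a whole has a -90.0 kcal/mol reaction energy between the minima at the two ends of the path, in electronic energy at ωB97M-V/def2-TZVP//B3LYP-D3(BJ)/def2-SVP in the gas phase. The cost of reaching the saddle point can be split into the reshaping of each partner and their mutual attraction: the 16.0 kcal/mol of electronic energy to distort partner A, the 5.5 kcal/mol of electronic energy to distort partner B and the electronic interaction energy of -13.3 kcal/mol between them add up to the barrier of 8.2 kcal/mol in electronic energy above the separated molecules at B3LYP-D3(BJ)/def2-SVP in the gas phase. The figure that closes the energetic account is a barrier of 18.4 kcal/mol above the complex of the two partners, in electronic energy at ωB97M-V/def2-TZVP//B3LYP-D3(BJ)/def2-SVP in the gas phase. The blind forecast of 11.0 kcal/mol for the barrier in electronic energy above the complex of the two partners at ωB97M-V/def2-TZVP//B3LYP-D3(BJ)/def2-SVP in the gas phase was 7.4 kcal/mol too low.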